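`FC(F)(F)c1ccc(-[c:7]2[n:10][n:5][cH:11][n:2][n:6]2)cc1.CO[C:4]#[CH:1]>>CO[C:4]1=[CH:1][C@@:7]2(c3ccc(C(F)(F)F)cc3)[N:10]=[N:5][C@@H:11]1[N:2]=[N:6]2`

`Br[c:7]1[n:10][n:5][cH:11][n:2][n:6]1.CO[C:4]#[CH:1]>>CO[C:4]1=[CH:1][C@:7]2(Br)[N:10]=[N:5][C@H:11]1[N:2]=[N:6]2`

One class holds both reactions shown: taken from left to right as drawn, either one is a Diels-Alder reaction of an azine with an alkyne.

The 4-(trifluoromethyl)phenyl member and the bromo member share one partner on the left-hand side, the alkyne with a methoxy group on C4 and a hydrogen atom on C1. The other molecule on the left-hand side of each member is a six-membered ring of four nitrogen atoms and two carbon atoms. Around that ring the atoms run C7, N10, N5, C11, N2, N6, and C11 carries a hydrogen atom. The right-hand side of each member is one molecule, a bicycle with C7 and C11 as bridgeheads, joined by three bridges of two atoms each: N10 and N5, N6 and N2, C1 and C4. The right-hand side has two bonds that the left-hand side has not, C7-C1 and C11-C4. No bond is gone outright. The triple bond C1-C4 is a double bond on the right-hand side, N6-N2 and N10-N5 are double bonds there, and C7-N6, C7-N10, N2-C11 and N5-C11 are single bonds there. The one group changed is the substituent on C7: a 4-(trifluoromethyl)phenyl group in the 4-(trifluoromethyl)phenyl member, a bromine atom in the bromo member. On each side it stands directly on C7, an atom whose bonds change. In the 4-(trifluoromethyl)phenyl member the trifluoromethyl group stands at the position of the phenyl ring opposite the carbon bonded to C7.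

Lower means more negative or less positive, and a lower member is named only where the two differ by more than 1.0 kcal/mol; the four numbers rest on the structures optimised at B3LYP-D3(BJ)/def2-SVP; for both members the reaction energy is taken between the separate, relaxed molecules of the two sides, right-hand side less left-hand side; what is compared throughout is the electronic reaction energy in the gas phase. For the reaction energy at B3LYP-D3(BJ)/def2-SVP the calculation returns -44.0 kcal/mol for the 4-(trifluoromethyl)phenyl member and -48.3 kcal/mol for the bromo member: a difference of 4.3 kcal/mol, and the bromo member lies lower. Taken at ωB97M-V/def2-TZVP, the reaction energy is -46.7 kcal/mol in the 4-(trifluoromethyl)phenyl member's case and -49.8 kcal/mol in the bromo member's: a difference of 3.1 kcal/mol, and the bromo member lies lower. The difference, the bromo member's reaction energy less the 4-(trifluoromethyl)phenyl member's, is what a formal exchange would cost or give: the bromo member's reaction forwards together with the 4-(trifluoromethyl)phenyl member's backwards. The shifts from B3LYP-D3(BJ)/def2-SVP to ωB97M-V/def2-TZVP are -2.7 kcal/mol (the 4-(trifluoromethyl)phenyl member) and -1.5 kcal/mol (the bromo member); that takes the difference from -4.3 kcal/mol to -3.1 kcal/mol: a change of 1.2 kcal/mol. For 100 counted pairs from 84 reactions of the class, one reaction energy shifts by 1.0 kcal/mol and a pair's difference by 0.9 kcal/mol (median sizes); in eight pairs out of ten the difference changes by 1.2 kcal/mol at most; for the 82 pairs that can be ranked at B3LYP-D3(BJ)/def2-SVP, the ranking at ωB97M-V/def2-TZVP is the same in 71, reversed in none and too close to call in 11; this pair was itself counted for the class. In the case of one more pair from this class, estimate the difference at ωB97M-V/def2-TZVP by the one at B3LYP-D3(BJ)/def2-SVP; eight times out of ten the two lie within 1.2 kcal/mol; in 71 of the 82 ranked pairs the lower member stays the same; for a single reaction energy the median shift is 1.0 kcal/mol: above a difference's 0.9 kcal/mol, yet under twice that; the counts compare one setting with the other and give no verdict on either level. Carried over unchanged, this pair's difference would be off by 1.2 kcal/mol, within the 1.2 kcal/mol allowed; and the bromo member keeps the lower reaction energy from B3LYP-D3(BJ)/def2-SVP to ωB97M-V/def2-TZVP.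

How often such an estimate holds was counted on some computed cases of the class; for further cases it may hold less often.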